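`C1COC([C:4](=[O+:7][O-:6])[CH:8]2OCCO2)O1>>C1COC([C:4]([O:7][OH:6])=[C:8]2OCCO2)O1`

`FC(F)[C:4](=[O+:7][O-:6])[CH:8](F)F>>FC(F)[C:4]([O:7][OH:6])=[C:8](F)F`

Taken from left to right as drawn, the one reaction is a 1,4-shift of a hydrogen from the syn alkyl group of a carbonyl oxide to its end oxygen and so is the other.

One change separates the two: the group on C4 is 1,3-dioxolan-2-yl in the 1,3-dioxolan-2-yl member and difluoromethyl in the difluoromethyl member. On the left-hand side of each reaction stands a carbonyl oxide: C4 is double-bonded to O7, and O7 is bonded to O6. O7 carries the formal plus charge, O6 the formal minus. C4 bears two like groups there, and C8 is the central carbon of one of them, holding H8. On the right-hand side both formal charges are gone, and a chain runs from C4 through O7 and O6 to H8. H8-O6 is the new bond, and H8-C8 is lost. C4-O7 drops to a single bond, and C8-C4 rises to a double bond. The changed group sits directly on C4 on both sides, on an atom whose bonds change, and it stays whole. The second copy of that group is the one that gives up H8. Its two ring oxygens in the 1,3-dioxolan-2-yl member, and its two fluorines in the difluoromethyl member, sit on C8, next to the reacting bonds.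

Reaction energies are ranked with their signs, the more negative being the lower, and not ranked at 1.0 kcal/mol or less apart; for both members the reaction energy is taken between the reactant and the product, each at its lowest located minimum, right-hand side less left-hand side; the four reaction energies are electronic energies, computed for the gas phase; structures are not part of the comparison: reactants and products are those optimised at B3LYP-D3(BJ)/def2-SVP for both levels.

At B3LYP-D3(BJ)/def2-SVP, -29.9 kcal/mol is computed as the reaction energy of the 1,3-dioxolan-2-yl member, -24.3 kcal/mol as that of the difluoromethyl member; the difference comes to 5.6 kcal/mol, and the lower value belongs to the 1,3-dioxolan-2-yl member.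

Taken at ωB97M-V/def2-TZVP, the reaction energy is -31.6 kcal/mol in the 1,3-dioxolan-2-yl member's case and -27.5 kcal/mol in the difluoromethyl member's, so that the 1,3-dioxolan-2-yl member lies 4.1 kcal/mol lower.

The difference, the difluoromethyl member's reaction energy less the 1,3-dioxolan-2-yl member's, is what a formal exchange would cost or give: the difluoromethyl member's reaction forwards together with the 1,3-dioxolan-2-yl member's backwards.

As the level changes, the 1,3-dioxolan-2-yl member's reaction energy shifts by -1.7 kcal/mol, the difluoromethyl member's by -3.2 kcal/mol: the difference goes from +5.6 kcal/mol to +4.1 kcal/mol, a change of 1.5 kcal/mol.

The count for this class covers 82 pairs built from 38 reactions: signs aside, the median is 1.4 kcal/mol for a reaction energy's shift and 1.4 kcal/mol for a difference's change, and 2.5 kcal/mol bounds the change in eight pairs out of ten; of 67 pairs with a lower member at B3LYP-D3(BJ)/def2-SVP, that member is still the lower at ωB97M-V/def2-TZVP in 55, the other one in 2, and the call is too close in 10; this pair is part of that count.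

Given a further pair from this class, estimate the difference at ωB97M-V/def2-TZVP by the one at B3LYP-D3(BJ)/def2-SVP; eight times out of ten the two lie within 2.5 kcal/mol; the ranking is kept in 55 of 67 ranked pairs; single reaction energies are shifted no more than differences in this class: 1.4 kcal/mol against 1.4 kcal/mol in the median; what is measured is the change of level, not the error of either level.

This pair: a change of 1.5 kcal/mol in the difference, within the 2.5 kcal/mol that covers eight pairs in ten; the ranking is the same both times: the 1,3-dioxolan-2-yl member lies lower at B3LYP-D3(BJ)/def2-SVP and at ωB97M-V/def2-TZVP.

How often such an estimate holds was counted on some computed cases of the class; for further cases it may hold less often.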